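`C/[N:9]=[C:6](\C)[O:8][c:1]1ccc(OC(F)(F)F)cc1>>C[N:9]([C:6](C)=[O:8])[c:1]1ccc(OC(F)(F)F)cc1`

`C/[N:9]=[C:6](\C)[O:8][c:1]1ccccc1>>C[N:9]([C:6](C)=[O:8])[c:1]1ccccc1`

As drawn, from left to right, either reaction is a Chapman rearrangement.

Both reactions share one reacting core, an aryl imidate. O8 links the ring carbon C1 to C6, C6 carries a methyl group and is double-bonded to N9, and N9 carries a methyl group of its own. The aryl ring passes from oxygen to nitrogen in both: the new bond C1-N9 forms and C1-O8 breaks. In the same change O8-C6 rises to a double bond and C6-N9 drops to a single bond. The two methyl groups stay on the atoms that carry them in the drawing. The hydrogen member starts from the phenyl imidate, with a hydrogen on the ring carbon para to C1. The trifluoromethoxy member has a trifluoromethoxy group on that same ring carbon, attached through its own oxygen, which is a separate atom from O8. That one group is the whole difference between the two drawings. It stands neither on a reacting atom nor next to one, but further off, across the benzene ring from C1. Each product is a tertiary amide: C6 is the carbonyl carbon, double-bonded to O8, and N9 bears the acetyl group, the methyl group and the aryl ring. In the product of the trifluoromethoxy member, the group remains para to C1, now the ring carbon bonded to N9.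

The two barriers have one kind of zero: the reactant at its lowest located minimum; which barrier is the lower is said only for gaps over 1.0 kcal/mol; the numbers compared are electronic energies at B3LYP-D3(BJ)/def2-SVP; each structure is the one optimised in the gas phase, and the solvent model is laid on it by a single point.

The trifluoromethoxy member's barrier stands at 39.7 kcal/mol and the hydrogen member's at 40.8 kcal/mol in the gas phase; the trifluoromethoxy member's is the lower by 1.1 kcal/mol.

In a conductor-like polarizable continuum model of toluene the calculation gives 38.1 kcal/mol for the trifluoromethoxy member and 39.5 kcal/mol for the hydrogen member; the gap is 1.4 kcal/mol, and the lower barrier is the trifluoromethoxy member's.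

The barriers move by -1.6 kcal/mol for the trifluoromethoxy member and by -1.3 kcal/mol for the hydrogen member between the gas phase and the conductor-like model of toluene; taken as the hydrogen member's barrier less the trifluoromethoxy member's, the gap is +1.1 kcal/mol in the gas phase and +1.4 kcal/mol in the conductor-like model of toluene, a move of 0.3 kcal/mol.

Among 178 counted pairs that 132 reactions of the class form, barriers move by 1.1 kcal/mol in the median, gaps by 0.4 kcal/mol, each taken without its sign; in eight of ten pairs the gap moves by 0.8 kcal/mol at most; 99 of the pairs have a gap that is called in the gas phase: in the conductor-like model of toluene the order is kept in 85 of these, turned round in none and too close to call in 14; this pair is one of those counted.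

For a further pair of this class, take the gap in the gas phase as the estimate of the gap in the conductor-like model of toluene, usually to within 0.8 kcal/mol; against a gap's 0.4 kcal/mol, a barrier's own median move is 1.1 kcal/mol: twice as much or more; these numbers leave aside how near the continuum model comes to the truth.

For this pair the gap's move is 0.3 kcal/mol: within the 0.8 kcal/mol of eight in ten; the order of the two holds, with the trifluoromethoxy member the lower in the gas phase as in the conductor-like model of toluene.

How often such an estimate holds was counted on some computed cases of the class; for further cases it may hold less often.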